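The chloro member: `Cl/[CH:1]=[CH:9]\[CH:4]=[CH:5]/[CH:2]=[CH2:7]>>Cl[C@@H:1]1[CH2:7][CH:2]=[CH:5][CH:4]=[CH:9]1`. The acetyl member: `CC(=O)/[CH:1]=[CH:9]\[CH:4]=[CH:5]/[CH:2]=[CH2:7]>>CC(=O)[C@H:1]1[CH2:7][CH:2]=[CH:5][CH:4]=[CH:9]1`. The two reactions drawn here belong to one class: read from left to right, each is a 6 pi electrocyclic ring closure.

Swap one group and you go from one structure to the other: the chloro member carries a chlorine atom on C1, and the acetyl member carries an acetyl group there, bonded through its carbonyl carbon. The rest of the two molecules is the same. Each is an open chain of six carbons with three double bonds, C1-C9, C4-C5 and C2-C7, running from C1 through C9, C4, C5 and C2 to the methylene end, C7. The two chain ends join: C7-C1 forms, the one new bond in each reaction, and no bond breaks outright. C9-C1, C5-C4 and C7-C2 each drop to a single bond, while C2-C5 and C4-C9 each rise to a double bond. The changed group sits directly on C1, an atom that gains a bond. Each product is a cyclohexadiene, a six-membered ring with two double bonds, with the chlorine atom or the acetyl group on C1, now a ring carbon beside the methylene C7.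

Each structure is the one optimised at B3LYP-D3(BJ)/def2-SVP, whatever the level of its energy; either member's barrier starts from the reactant at its lowest located minimum; electronic energy and the gas phase hold for every barrier here; no lower barrier is named where the two lie within 1.0 kcal/mol. The chloro member's barrier stands at 34.8 kcal/mol and the acetyl member's at 29.9 kcal/mol at B3LYP-D3(BJ)/def2-SVP; the acetyl member's is the lower by 4.9 kcal/mol. At ωB97M-V/def2-TZVP, the chloro member has a barrier of 36.7 kcal/mol and the acetyl member one of 30.1 kcal/mol; the acetyl member's is the lower by 6.6 kcal/mol. The barriers move by +1.9 kcal/mol for the chloro member and by +0.2 kcal/mol for the acetyl member between B3LYP-D3(BJ)/def2-SVP and ωB97M-V/def2-TZVP: the gap (the acetyl member's barrier less the chloro member's) goes from -4.9 kcal/mol to -6.6 kcal/mol and so moves by 1.7 kcal/mol. Among 108 counted pairs that 88 reactions of the class form, the median size of a barrier's move is 2.4 kcal/mol, that of a gap's move 0.7 kcal/mol; 1.4 kcal/mol or less holds for eight of ten gaps; 74 of the pairs have a gap that is called at B3LYP-D3(BJ)/def2-SVP: at ωB97M-V/def2-TZVP the order is kept in 47 of these, turned round in none and too close to call in 27; the count holds this pair too. Where a further pair of the class comes in, take the gap at B3LYP-D3(BJ)/def2-SVP as the estimate of the gap at ωB97M-V/def2-TZVP, usually to within 1.4 kcal/mol; a single barrier is another matter: its median move, 2.4 kcal/mol, is at least twice the gap's, 0.7 kcal/mol; how true either level is lies outside these numbers. Worked on this pair: a move of 1.7 kcal/mol, beyond the 1.4 kcal/mol that eight of ten keep; the order of the two holds, with the acetyl member the lower at B3LYP-D3(BJ)/def2-SVP as at ωB97M-V/def2-TZVP.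

How often such an estimate holds was counted on some computed cases of the class; for further cases it may hold less often.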